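In `C/[N:2]=[N+:9](\C)[N-:7]C(=O)C(F)(F)F` a methyl group sits on N2, a second methyl group sits on N9, and a trifluoroacetyl group sits on N7. In `FC[C:5]#[CH:3]` a fluoromethyl group sits on C5, while C3 carries a hydrogen.

The step as drawn is `C/[N:2]=[N+:9](\C)[N-:7]C(=O)C(F)(F)F.FC[C:5]#[CH:3]>>C[N:2]1[N:9](C)[N:7](C(=O)C(F)(F)F)[CH:3]=[C:5]1CF`. The step drawn here, read from left to right, is a 1,3-dipolar cycloaddition of an azimine to an alkyne. Two bonds form, N2-C5 and N7-C3. N2-N9 drops to a single bond, and C3-C5 drops to a double bond. The product `CN1C(CF)=CN(C(=O)C(F)(F)F)N1C` holds a ring of five atoms.

How high should the barrier be? The forecaster reasoned that two effects would pull on it in opposite directions. The trifluoroacetyl group should delocalize the negative charge of N7 into the carbonyl, which would stabilize the azimine and blunt the nucleophilicity of N7. The forecaster expected a wider frontier gap from this. The fluoromethyl group should lower the empty orbital of the alkyne and make C3 the more electrophilic carbon. The forecaster judged that this second pull would work against the first.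

How much energy should the step release? The forecaster expected a strongly exothermic step, with two new sigma bonds replacing pi bonding. It reasoned that three adjacent nitrogens in the ring would repel one another through their lone pairs. It reasoned that the trifluoroacetyl group would largely lose its conjugation with the former anion, a premise that is probably mistaken, since N7 in the product is an amide nitrogen whose lone pair can still conjugate with the carbonyl.

So how high is the climb? What follows is electronic energy at ωB97M-V/def2-TZVP on geometries from B3LYP-D3(BJ)/def2-SVP in the gas phase wherever nothing else is named, with each barrier counted from the separated molecules. The calculation finds a barrier in electronic energy above the separated molecules at ωB97M-V/def2-TZVP//B3LYP-D3(BJ)/def2-SVP in the gas phase that comes to 10.6 kcal/mol. The blind forecast of 15.0 kcal/mol for the barrier in electronic energy above the separated molecules at ωB97M-V/def2-TZVP//B3LYP-D3(BJ)/def2-SVP in the gas phase lies 4.4 kcal/mol over the calculated value.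

Where else can the count begin? The two partners also form a complex, and that minimum is a starting point of its own. From there the path has a barrier in electronic energy above the complex of the two partners at ωB97M-V/def2-TZVP//B3LYP-D3(BJ)/def2-SVP in the gas phase that comes to 18.3 kcal/mol. Counted from the complex of the two partners the barrier in electronic energy at B3LYP-D3(BJ)/def2-SVP in the gas phase is 12.5 kcal/mol higher than counted from the separated molecules. Keep basis-set superposition in mind: with a double-zeta basis, partners that sit close use each other's basis functions, so the complex and the saddle point both come out a few kcal/mol too low relative to the separated molecules.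

What do other levels give on the same geometries? The barrier in electronic energy above the separated molecules in the gas phase, always with the saddle point and the minima on both sides as optimised at B3LYP-D3(BJ)/def2-SVP, comes to 3.7 kcal/mol at B3LYP-D3(BJ)/def2-SVP, 12.1 kcal/mol at M06-2X/def2-TZVP, 2.8 kcal/mol at PBE0-D3(BJ)/def2-SVP and 10.6 kcal/mol at ωB97M-V/def2-TZVP. Taking one comparison in turn, going from B3LYP-D3(BJ)/def2-SVP to M06-2X/def2-TZVP//B3LYP-D3(BJ)/def2-SVP, in electronic energy in the gas phase, raises the barrier, counted from the separated molecules, by 8.4 kcal/mol. For the other, going from B3LYP-D3(BJ)/def2-SVP to PBE0-D3(BJ)/def2-SVP//B3LYP-D3(BJ)/def2-SVP, in electronic energy in the gas phase, moves the barrier, counted from the separated molecules, by 0.9 kcal/mol, which counts as about the same.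

What does a surrounding continuum do to the barrier? First, going from the gas phase to a conductor-like polarizable continuum model of acetonitrile at B3LYP-D3(BJ)/def2-SVP, in electronic energy, raises the barrier, counted from the separated molecules, by 7.1 kcal/mol. Next, going from the gas phase to the SMD (solvation model based on density) continuum model of acetonitrile at B3LYP-D3(BJ)/def2-SVP, in electronic energy, raises the barrier, counted from the separated molecules, by 6.0 kcal/mol. Then, going from the gas phase to a conductor-like polarizable continuum model of toluene at B3LYP-D3(BJ)/def2-SVP, in electronic energy, raises the barrier, counted from the separated molecules, by 3.9 kcal/mol. Finally, going from the gas phase to the SMD (solvation model based on density) continuum model of toluene at B3LYP-D3(BJ)/def2-SVP, in electronic energy, raises the barrier, counted from the separated molecules, by 1.7 kcal/mol.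

Where does the step lead? The path ends with a -51.3 kcal/mol reaction energy in electronic energy between the minima at the two ends of the path at ωB97M-V/def2-TZVP//B3LYP-D3(BJ)/def2-SVP in the gas phase. The geometry's own level gives a -50.3 kcal/mol reaction energy in electronic energy between the minima at the two ends of the path at B3LYP-D3(BJ)/def2-SVP in the gas phase. The separated molecules show a -62.8 kcal/mol reaction energy in electronic energy between the separate, relaxed molecules of the two sides at ωB97M-V/def2-TZVP//B3LYP-D3(BJ)/def2-SVP in the gas phase. The blind forecast of -42.0 kcal/mol for the reaction energy in electronic energy between the separate, relaxed molecules of the two sides at ωB97M-V/def2-TZVP//B3LYP-D3(BJ)/def2-SVP in the gas phase lies 20.8 kcal/mol over the calculated value.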